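Take nothing on trust; begin where no bond has yet started to change. At the reactant end there are two separate molecules. One is the allyl azide `C=CC[N:7]=[N+:4]=[N-:3]`, a chain of three nitrogen atoms in which N7 carries the allyl group, N4 sits in the middle with a formal positive charge, and N3 is the terminal atom with a formal negative charge. The other is the alkyne `FC(F)(F)[C:6]#[CH:1]`, whose triple bond joins C6, which bears the trifluoromethyl group, to C1, which bears a hydrogen atom. The product `C=CC[n:7]1[n:4][n:3][cH:1][c:6]1C(F)(F)F` is a five-membered ring. Reading the two drawings against each other shows what has to happen: N7-C6 forms and N3-C1 forms, so the substituted nitrogen ends up beside the carbon that holds the trifluoromethyl group.

That much the drawings tell. What they leave open has to be asked. How long are the two new contacts at given places on the way, and what does each place cost in energy? Where on the way does the transition state lie? How high is the barrier? Do the two new bonds change together or one after the other?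

A number is worth nothing until its terms are fixed. On energies, barriers are counted from the complex of the two partners; unless something else is named they are given in electronic energy, in the gas phase, at B3LYP-D3(BJ)/def2-SVP. On bonding, by bond order is meant the Wiberg bond order in the IAO basis, by charge the IAO charge.

Now walk from the reactant end. The thing to look at near the start of the stretch is the pair of nitrogen-carbon distances, each with its bond order, and the energy that goes with them. In the calculation, 3% into the stretch of the path in which the bonds change, the electronic energy at B3LYP-D3(BJ)/def2-SVP in the gas phase stands at 8.9 kcal/mol above the complex of the two partners; N7-C6 is 2.42 Å long (bond order 0.08), N3-C1 is 2.54 Å long (0.08).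

The next thing a sceptic wants is the position of the top. According to the computed path, the transition state comes at 32% of the stretch of the path in which the bonds change. How much energy is asked for there? The saddle point stands for a barrier in electronic energy above the complex of the two partners at B3LYP-D3(BJ)/def2-SVP in the gas phase that comes to 14.9 kcal/mol. Does a second treatment of the same geometries return the same figure? It returns a barrier in electronic energy above the complex of the two partners at ωB97M-V/def2-TZVP//B3LYP-D3(BJ)/def2-SVP in the gas phase that comes to 18.9 kcal/mol.

Beyond the top, the same two distances and the same two bond orders are again what to inspect, now at a place toward the middle of the stretch. There, 52% into the stretch of the path in which the bonds change, the electronic energy at B3LYP-D3(BJ)/def2-SVP in the gas phase stands at 8.0 kcal/mol above the complex of the two partners; N7-C6 is 1.96 Å long (bond order 0.55), N3-C1 is 1.94 Å long (0.61).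

One question is still unanswered, the one about sequence. Two places on a path are two snapshots, and the matter of order needs the whole course of both bonds. Followed over that whole course, along the path N3-C1 and N7-C6 change together.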